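`N/[CH:6]=[C:3](/O)C[C:1](O)=[O:9]`

As drawn, the open-chain reactant carries an amino group and a hydrogen on C6 and a hydroxyl group on C3, at the two ends of a carbon-carbon double bond: `N/[CH:6]=[C:3](/O)C[C:1](O)=[O:9]>>N[CH:6]1[O:9][C:1]2(O)C[C:3]21O`. What changes in this step is this: a carbon-carbon bond forms, a carbon-oxygen bond forms, a carbon-carbon double bond becomes a single bond and a carbon-oxygen double bond becomes a single bond; the class of this step holds steps that start from one molecule, taken from a public data set and computed anew, that share one pattern of such changes with it. Membership goes by the changing bonds and by which of them share an atom, not by what else the molecule bears; the largest member has 9 non-hydrogen atoms. One methylene group links C3 to C1, the carbon of a carboxylic acid group, and C1 bears a hydroxyl group as well as its doubly bonded oxygen, O9. The reactant thus holds two double bonds, C3-C6 and C1-O9, with that methylene group between them, and it is drawn neutral and without a ring. In this step C1-C3 forms across the methylene group, and C6-O9 forms between the amino-bearing carbon of one double bond and the oxygen of the other. C3-C6 drops to a single bond, and C1-O9 drops to a single bond. The product, `N[CH:6]1[O:9][C:1]2(O)C[C:3]12O`, is bicyclic: the new C1-C3 bond closes a three-membered ring with the methylene carbon and is shared with a four-membered ring made up of C1, O9, C6 and C3. C6 now bears the amino group, a hydrogen and O9, O9 bridges C1 and C6, and C1 and C3 each bear a hydroxyl group. The geometries come from B3LYP-D3(BJ)/def2-SVP; the barriers, electronic energies in the gas phase, count from the minimum at the reactant end of the path. Between M06-2X/def2-TZVP and ωB97M-V/def2-TZVP this step's barrier moves by -1.1 kcal/mol: from 71.6 kcal/mol to 70.5 kcal/mol. Among the 118 steps of its class computed alike the median move is -1.8 kcal/mol; between -2.7 kcal/mol and -0.7 kcal/mol lie eight of ten: this step lies inside that span. What carries over to a next step computed alike is the barrier at M06-2X/def2-TZVP plus the class's median, with an allowance of 1.1 kcal/mol, as an estimate of the barrier at ωB97M-V/def2-TZVP: of the steps counted, eight of ten or more bear that out. Left as it stands, this step's 71.6 kcal/mol at M06-2X/def2-TZVP lies 1.1 kcal/mol from its barrier at ωB97M-V/def2-TZVP; the class's median added gives a sum of 69.8 kcal/mol, 0.7 kcal/mol away: within the allowance. This step is one of the 118 steps counted.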